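The drawn structures are `COc1ccc([C@H]2NN=C(c3cc(OC)c(OC)c(OC)c3)[C@@H]2[OH:5])cc1OC.CC(C)[C:6](=O)[n+:7]1ccc(N2CCCC2)cc1.CC(C)C(=O)[O-:3]>>COc1ccc([C@H]2NN=C(c3cc(OC)c(OC)c(OC)c3)[C@@H]2[O:5][C:6](=O)C(C)C)cc1OC.CC(C)C(=O)[OH:3].c1c[n:7]ccc1N1CCCC1`. On the left stand the substrate, the isobutyryl pyrrolidinopyridinium and the isobutyrate. The substrate carries a five-membered ring with two adjacent nitrogen atoms. A dimethoxyphenyl group and a trimethoxyphenyl group stand on two of its ring carbons, and a hydroxyl group stands on a third. That hydroxyl group consists of O5 and H5. In the cation, the carbonyl carbon C6 is bonded to the positively charged ring nitrogen N7, and a pyrrolidine ring stands opposite N7 on the pyridinium ring. The isobutyrate bears its negative charge on O3. On the right stand the isobutyrate ester of the substrate, isobutyric acid and the neutral pyrrolidinopyridine. O5-C6 forms and H5-O3 forms, while C6-N7 breaks and O5-H5 breaks. What happens here is an acyl transfer from an acyl pyridinium ion to an alcohol, with a carboxylate taking the proton.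

The forecaster had the structures, the changing bonds, the method and the questions, and no number. The forecaster expected the reactants to form a tight contact ion pair in the gas phase, and that pair should be heavily stabilized by electrostatics. The forecaster reasoned that the pyrrolidino group would donate strongly into the pyridinium ring. The acyl cation should then be less electrophilic, and N7 should be a poorer leaving group. Those effects should raise the barrier somewhat. The forecaster argued that the carboxylate should be a strong base in the gas phase, and that the annihilation of charge should offer compensation. The forecaster concluded that the barrier should reflect this balance of effects. The forecaster reasoned that the growing bond to C6 would make O5 progressively less basic, so that the proton should move toward O3. The forecaster expected H5 to sit past the midpoint at the saddle point. It thought that H5-O3 should be the shorter of the two bonds to H5, and that O5-H5 should be clearly stretched.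

A neural network potential named OrbMol v2 gave structures and energies. The potential imitates ωB97M-V with def2-TZVPD. The electronic energies were corrected by a small network taught on related steps at the potential's target DFT level. Values are gas-phase electronic energy, measured from the starting minimum; at the start of the path the molecules lie together as a single complex. The step has a reaction energy of -5.8 kcal/mol between the path's two minima, where the products lie together as one complex. For the height of the saddle point, the computation finds a barrier of 7.3 kcal/mol. The blind guess of 11.0 kcal/mol for the barrier was 3.7 kcal/mol too high. The barrier starts from one arrangement and conformer of the partners, and a lower one may exist.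

The geometries come next. The forming bond at C6 shows O5-C6 of length 1.92 Å at the saddle and an O5-C6 distance of 1.37 Å at the product end. The bond to the leaving nitrogen shows C6-N7 of length 1.47 Å at the path's start and a C6-N7 distance of 1.52 Å in the transition structure. The bond orders are Wiberg values, from GFN2-xTB. Around C6 these give O5-C6 with a bond order of 0.35 in the transition state and C6-N7 with a bond order of 0.83. Around H5 they give O5-H5 with a bond order of 0.34 and H5-O3 with a bond order of 0.49. The hydroxyl bond shows O5-H5 measuring 1.02 Å at the path's reactant end and an O5-H5 distance of 1.25 Å in the transition state. The guess of 1.30 Å for O5-H5 proved 0.05 Å too long. The bond from H5 to the carboxylate oxygen shows H5-O3 of length 0.98 Å at the path's product end and an H5-O3 distance of 1.16 Å at the transition state. The forecast of 1.14 Å for H5-O3 lay 0.02 Å too short. Electronic energies include no zero-point energy, while a hydrogen moves in this step. The path ends with the pyridine off the carbon, and a shallow adduct in between cannot be ruled out at the reference level.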